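`CC(C)(C)[CH2:4][CH2:5][O:7][C:9](C(F)(F)F)=[O:3]>>CC(C)(C)[CH:4]=[CH2:5].FC(F)(F)[C:9](=[O:7])[OH:3]`

`FC(F)(F)[C:9](=[O:3])[O:7][C@H:5]1CC[CH2:4]1>>FC(F)(F)[C:9]([OH:3])=[O:7].C1C[CH:4]=[CH:5]1`

As drawn, from left to right, either reaction is an ester pyrolysis (syn elimination of an acid from a carboxylic or carbonic ester).

Same in both: a trifluoroacetate ester, with the trifluoromethyl group on the carbonyl carbon C9. C9 carries a double bond to O3 and a single bond to O7, and O7 is joined to the alkyl carbon C5. Next to C5 stands C4, which carries the hydrogen H4. The bond changes are shared as well: the O3-H4 bond forms, the C4-H4 bond breaks and the C5-O7 bond breaks. C4-C5 rises to a double bond, O7-C9 rises to a double bond and C9-O3 drops to a single bond. C4, C5, O7, C9, O3 and H4 make up a ring of six atoms at the transition state.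

The changed group is the one on O7, and C4 and C5 belong to it. In the 3,3-dimethylbutyl member it is an open chain: C5 and C4 are methylene carbons, and C4 bears a tert-butyl group. In the cyclobutyl member it is a ring of four carbons: C5 and C4 are ring neighbours, and two further methylene carbons close the ring. Both reactions give trifluoroacetic acid, with the former H4 on O3. The 3,3-dimethylbutyl member also gives a terminal alkene bearing the tert-butyl group on C4; the cyclobutyl member gives cyclobutene, with the C4-C5 double bond in the ring.

A gap is called only where it is larger than 1.0 kcal/mol; for either member a barrier is the height above the reactant at its lowest located minimum; the energies at both levels rest on the geometries optimised at B3LYP-D3(BJ)/def2-SVP; electronic energy and the gas phase hold for every barrier here. At B3LYP-D3(BJ)/def2-SVP, the 3,3-dimethylbutyl member has a barrier of 46.7 kcal/mol and the cyclobutyl member one of 47.2 kcal/mol: 0.5 kcal/mol apart, and so too close to call. At ωB97M-V/def2-TZVP the calculation gives 49.5 kcal/mol for the 3,3-dimethylbutyl member and 51.3 kcal/mol for the cyclobutyl member: the 3,3-dimethylbutyl member has the lower one, by 1.8 kcal/mol. The barriers move by +2.8 kcal/mol for the 3,3-dimethylbutyl member and by +4.1 kcal/mol for the cyclobutyl member between B3LYP-D3(BJ)/def2-SVP and ωB97M-V/def2-TZVP; with its sign, as the cyclobutyl member's barrier less the 3,3-dimethylbutyl member's, the gap reads +0.5 kcal/mol and then +1.8 kcal/mol: a move of 1.3 kcal/mol. With 154 pairs of 164 reactions of this class counted, the same change of level moves a barrier by 4.7 kcal/mol in the median and a pair's gap by 0.6 kcal/mol, sizes without sign; eight of ten gaps move by 1.1 kcal/mol or less; where the gap is called at B3LYP-D3(BJ)/def2-SVP, in 102 pairs, the order holds at ωB97M-V/def2-TZVP in 92, turns in none and is too close to call in 10; the count holds this pair too. With a further pair of the class in view, take the gap at B3LYP-D3(BJ)/def2-SVP as the estimate of the gap at ωB97M-V/def2-TZVP, usually to within 1.1 kcal/mol; a barrier by itself moves by 4.7 kcal/mol in the median, at least twice as far as a gap (0.6 kcal/mol); none of these numbers says how accurate either level is. With 1.3 kcal/mol, the move of this pair's gap lies beyond the 1.1 kcal/mol that eight of ten keep; at B3LYP-D3(BJ)/def2-SVP the two are too close to call; at ωB97M-V/def2-TZVP the 3,3-dimethylbutyl member has the lower barrier.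

How often such an estimate holds was counted on some computed cases of the class; for further cases it may hold less often.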